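You have two bonds to make here, and you can read them straight off `COC(=O)[C:6]#[N+:9][N-:4]C.Br[C:7]#[CH:2]>>COC(=O)[c:6]1[n:9][n:4](C)[c:7](Br)[cH:2]1`: C6-C2 and N4-C7. And which bonds have to be broken? None outright: each atom stays joined to its old neighbours. As drawn, from left to right, this step is a 1,3-dipolar cycloaddition of a nitrile imine to an alkyne.

Look at the nitrile imine, `C[N-:4][N+:9]#[C:6]C(=O)OC`. Its reacting chain runs C6, N9, N4. C6 carries the methyl ester group and is drawn with a triple bond to N9. N9 bears a formal positive charge. N4 bears a formal negative charge and a methyl group, and a single bond joins it to N9. What about the alkyne, `[CH:2]#[C:7]Br`? This is bromoacetylene: a triple bond C2-C7, with bromine on C7 and hydrogen on C2. Which end goes where? As drawn, C6 meets C2, the carbon with the hydrogen, and N4 meets C7, the carbon with the bromine. At the saddle point the reacting atoms form a ring of five atoms: C6, N9, N4, C7 and C2. The triple bonds C6-N9 and C2-C7 both end up as bonds of the product's ring. What is new in `COC(=O)[c:6]1[cH:2][c:7](Br)[n:4](C)[n:9]1`? It is a pyrazole, a ring of five atoms closed by C6-C2 and N4-C7, with the formal charges gone. N9 bears no substituent, C6 has its ester group, N4 has its methyl group, C7 bears the bromine and C2 the hydrogen.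

Gas phase, electronic energies, barriers from the separated molecules; the geometries come from B3LYP-D3(BJ)/def2-SVP. Between B3LYP-D3(BJ)/def2-SVP and ωB97M-V/def2-TZVP this step's barrier moves by +4.7 kcal/mol: from 3.7 kcal/mol to 8.4 kcal/mol. The class's own record, 103 steps computed alike: a median move of +3.5 kcal/mol, eight of ten from +2.6 kcal/mol to +4.8 kcal/mol: this step lies inside that span. The barrier at B3LYP-D3(BJ)/def2-SVP with the class's median added came within 1.3 kcal/mol of the barrier at ωB97M-V/def2-TZVP in eight of ten or more of these steps: allow for as much on a next step of the class. On this step itself 3.7 kcal/mol with the median added gives 7.2 kcal/mol, 1.2 kcal/mol from the 8.4 kcal/mol at ωB97M-V/def2-TZVP: within that allowance; taken as it is, the barrier at B3LYP-D3(BJ)/def2-SVP misses that at ωB97M-V/def2-TZVP by 4.7 kcal/mol; this step is itself among the 103 steps counted.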